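From the labels of `COC(=O)[C:2](/[CH:4]=[N:5]/Cc1ccccc1)=[N+:7]=[N-:3]>>COC(=O)[c:2]1[cH:4][n:5](Cc2ccccc2)[n:3][n:7]1`, the one bond that has to be made is N5-N3, and no bond has to be broken outright. The step drawn here, read from left to right, is a ring closure of an alpha-diazoimine to a 1,2,3-triazole. The left side is a single open-chain molecule, a methyl ester that carries a diazo group and an imine. In the diazo group, N7 is the central atom, with the formal positive charge, and N3 is the terminal atom, with the formal negative charge. The imine has a double bond N5-C4, and N5 bears a benzyl group. C2 bears the methyl ester group, and C4 bears one hydrogen. N5 and N3 are unbonded in this molecule, and the chain that links them runs through N5, C4, C2, N7 and N3, so a bond between its two ends closes a ring of five atoms. The right side is again a single molecule, a 1,2,3-triazole with three adjacent ring nitrogens, N5, N3 and N7. The new bond N5-N3 joins the imine nitrogen to the terminal diazo nitrogen. In a Kekulé drawing of the ring, C4-C2 rises to a double bond, and N5-C4 and C2-N7 each drop to a single bond. The two formal charges of the diazo group are absent from the product as drawn.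

The level is B3LYP-D3(BJ)/def2-SVP in the gas phase, for geometries and harmonic frequencies too; each reaction energy is the difference between the reactant and the product, each at its lowest located minimum: what the product side has, less what the reactant side has; the class is one in which one molecule becomes another; free energies are for ideal gases at 298.15 K, each species at 1 atm. This step's reaction energy: -18.2 kcal/mol in electronic energy, -15.1 kcal/mol in free energy; the correction is +3.1 kcal/mol. By itself the entropy term is +1.7 kcal/mol: no molecule is gained or lost, so little free motion is traded for vibration or back; the remaining +1.4 kcal/mol of the correction comes from zero-point energy and thermal enthalpy. Over all 14,077 computed steps in which one molecule becomes another, whatever their class, none larger than 26 non-hydrogen atoms, the middle one of the corrections is 0.0 kcal/mol; four in five stay between -1.7 kcal/mol and +2.8 kcal/mol; so a step of no known class is estimated by its electronic reaction energy unchanged, with 2.8 kcal/mol as the margin. In this one class 92 steps are counted: median correction +3.1 kcal/mol, four fifths of them between +2.3 kcal/mol and +3.7 kcal/mol; this step's own correction lies inside that range. The class's rule gives a further step's reaction energy in free energy as its electronic reaction energy plus 3.1 kcal/mol, give or take 0.8 kcal/mol, that range's farthest reach from its median; such a margin covers the correction alone and says nothing of how accurate either reaction energy is. On this step the coarser rule adds nothing: -18.2 kcal/mol against -15.1 kcal/mol computed, 3.1 kcal/mol apart, outside the coarser rule's margin of 2.8 kcal/mol. The class's rule on this step: -18.2 kcal/mol plus 3.1 kcal/mol gives -15.1 kcal/mol, which is the computed value to the tenth; here the class's rule comes nearer.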